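Student: In `c1ccc([C:9]#[N+:7][S-:1])cc1.CCO[C:6](C)=[CH2:2]>>CCO[C@@:6]1(C)[C:9](c2ccccc2)=[N:7][S:1][CH2:2]1`, where between the two sides does the saddle point lie, and how high is it?

Tutor: What has to happen to these two molecules before a ring can exist? Start with the structures. As drawn, from left to right, this step is a 1,3-dipolar cycloaddition of a nitrile sulfide to an alkene. Partner A is `[S-:1][N+:7]#[C:9]c1ccccc1`, which bears S1, N7 and C9, and partner B is `[CH2:2]=[C:6](C)OCC`, which bears C2 and C6.

In partner A, a phenyl ring sits on C9, C9 is triple-bonded to N7, and N7 carries S1. The drawing puts a formal plus charge on N7 and a formal minus charge on S1. In partner B, C6 and C2 share a double bond. C6 bears a methyl group and an ethoxy group, while C2 is a methylene end.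

The product holds a five-membered ring and no formal charges. Two bonds form: C9-C6 and S1-C2. C6-C2 drops to a single bond, and C9-N7 is drawn as a double bond in the product.

So how long are the two new bonds at the saddle point? The optimised structure has 2.24 Å for C9-C6 and 2.60 Å for S1-C2 at the transition state. For comparison, the ring in the product has C9-C6 at 1.55 Å at the product end of the path and S1-C2 at 1.84 Å.

How far has each bond come in terms of bonding? By bond order is meant the Wiberg bond order in the IAO basis, by charge the IAO charge, at B3LYP-D3(BJ)/def2-SVP. C9-C6 has covered 34% of the way to its product bond order at the transition state, and S1-C2 has covered 33% of the way to its product bond order. The two old multiple bonds show C9-N7 with a bond order of 2.07 and C6-C2 with a bond order of 1.50.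

Where does that place the top of the path? The two forming bonds have made 33% of their change in bond order on average, and the saddle point is early. The path has a single stage.

Now for the energies. Unless something else is named, barriers are counted from the separated molecules and given in free energy (low modes after Grimme, 1 M), in the gas phase, at ωB97M-V/def2-TZVP//B3LYP-D3(BJ)/def2-SVP.

Which pairing of frontier orbitals across the two partners lies closer? Here, the gap from the HOMO of partner B to the LUMO of partner A at B3LYP-D3(BJ)/def2-SVP, 4.1 eV, is smaller than the gap from the HOMO of partner A to the LUMO of partner B at B3LYP-D3(BJ)/def2-SVP, 6.7 eV.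

What does it cost to bend each partner into shape? In the calculation, the electronic distortion energy of partner A at B3LYP-D3(BJ)/def2-SVP in the gas phase, 21.7 kcal/mol, is larger than that of partner B, 12.4 kcal/mol. Set against that cost is an electronic interaction energy of -23.1 kcal/mol between the two distorted partners at the transition state at B3LYP-D3(BJ)/def2-SVP in the gas phase.

How high is the climb, then? The calculation gives a barrier of 30.4 kcal/mol above the separated molecules, in free energy (low modes after Grimme, 1 M) at ωB97M-V/def2-TZVP//B3LYP-D3(BJ)/def2-SVP in the gas phase.

And where does the step end? The ring closes with a reaction energy that comes to -29.8 kcal/mol between the separate, relaxed molecules of the two sides, in free energy (low modes after Grimme, 1 M) at ωB97M-V/def2-TZVP//B3LYP-D3(BJ)/def2-SVP in the gas phase.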